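Student: How high is the barrier for `C[Si](C)(C)[N:6]=[N+:5]=[N-:9].c1cc(C[C:1]#[CH:8])co1>>C[Si](C)(C)[n:6]1[n:5][n:9][c:1](Cc2ccoc2)[cH:8]1`, and what does its transition state look like?

Tutor: The forecaster thought that the triple bond would be neither strongly polarized nor conjugated, because a methylene group should insulate it from the furan ring. That thought came from the drawing alone, and the drawing is where you should begin too.

As drawn, from left to right, this step is a 1,3-dipolar cycloaddition of an azide to an alkyne.

Partner A is `C[Si](C)(C)[N:6]=[N+:5]=[N-:9]`, which bears N5, N6 and N9, and partner B is `[CH:8]#[C:1]Cc1ccoc1`, which bears C1 and C8.

Read the drawing atom by atom. In partner A, N6 carries the trimethylsilyl group, N5 stands in the middle of the three nitrogens, and N9 stands at the free end. In partner B, C8 is the terminal carbon and holds the hydrogen, while C1 holds the methylene group that leads to the furan ring. In the product, N6 is joined to C8 and N9 is joined to C1, so a five-membered ring of three nitrogens and two carbons closes. Two bonds form. The silyl group stays on N6, and the methylene group stays on C1.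

Now follow the forecaster a little further, with no calculation in hand. The forecaster reasoned that the silyl group on N6 would do little to lower the frontier-orbital gap. It judged that the two partners would lack a strong donor-acceptor match. It reasoned that the barrier should be of ordinary height for an uncatalyzed step of this kind.

Then came the geometry. The forecaster expected both forming bonds to be long at the transition state, and it expected them to be of similar length. It reasoned that N6-C8 should be slightly shorter than N9-C1, because the terminal carbon C8 should be the easier end to reach. The forecaster reasoned that the strong release of energy on forming the new ring should push the transition state toward the reactants. It concluded that the transition state would be early.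

With those expectations on the table, we can go to the calculation. You asked about height, so begin with energy. Energies are given in electronic energy at ωB97M-V/def2-TZVP//B3LYP-D3(BJ)/def2-SVP in the gas phase and a barrier is counted from the separated molecules, unless something else is named.

Each partner pays its own price on the way to the saddle point. For partner A the calculation gives 20.7 kcal/mol of electronic energy to distort partner A into its transition-state shape at B3LYP-D3(BJ)/def2-SVP in the gas phase. Partner B needs 8.4 kcal/mol of electronic energy to distort partner B into its transition-state shape at B3LYP-D3(BJ)/def2-SVP in the gas phase. The meeting of the two brings an electronic interaction energy of -12.8 kcal/mol between the two distorted partners at the transition state at B3LYP-D3(BJ)/def2-SVP in the gas phase.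

The frontier orbitals come next. The gap from the HOMO of partner A to the LUMO of partner B at B3LYP-D3(BJ)/def2-SVP, 7.2 eV, is larger than the gap from the HOMO of partner B to the LUMO of partner A at B3LYP-D3(BJ)/def2-SVP, 6.4 eV.

Now the barrier itself, the number you asked for.

Level after level on the same structures (the saddle point and the minima on both sides, from B3LYP-D3(BJ)/def2-SVP), the barrier in electronic energy above the separated molecules in the gas phase reads 16.4 kcal/mol at B3LYP-D3(BJ)/def2-SVP, 15.1 kcal/mol at B3LYP-D3(BJ)/6-31G(d), 20.0 kcal/mol at B3LYP-D3(BJ)/def2-TZVP, 24.4 kcal/mol at M06-2X/def2-TZVP and 21.7 kcal/mol at ωB97M-V/def2-TZVP. The blind forecast of 24.0 kcal/mol for the barrier in electronic energy above the separated molecules at ωB97M-V/def2-TZVP//B3LYP-D3(BJ)/def2-SVP in the gas phase came out 2.3 kcal/mol too high.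

Look next at the whole step from end to end. The calculation assigns it a reaction energy of -69.0 kcal/mol in electronic energy between the separate, relaxed molecules of the two sides at ωB97M-V/def2-TZVP//B3LYP-D3(BJ)/def2-SVP in the gas phase.

Your second question concerned the look of the saddle point, so turn to its ring of five reacting atoms and take the two forming bonds one at a time. The optimised structure has an N6-C8 distance of 2.16 Å at the transition state. The forecast of 2.20 Å for N6-C8 came out 0.04 Å too long, which counts as a hit.

Across the ring, the second forming bond comes out with an N9-C1 distance of 2.17 Å. On this bond, the forecast of 2.30 Å for N9-C1 came out 0.13 Å too long, which counts as a hit.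

The path ends at an N6-C8 distance of 1.36 Å at the product end of the path and an N9-C1 distance of 1.37 Å.

One more measure remains, and it needs a definition. Charges are IAO charges and bond orders are Wiberg bond orders in the IAO basis, at B3LYP-D3(BJ)/def2-SVP.

The new bonds stand at a bond order of 0.30 for N6-C8 at the transition state and a bond order of 0.30 for N9-C1. The bonds of the starting molecules carry a bond order of 1.49 for N6-N5, a bond order of 2.10 for N5-N9 and a bond order of 2.53 for C8-C1. Between the two molecules, the calculation assigns a net charge of 0.00 e on partner A at the transition state and a net charge of 0.00 e on partner B at the transition state.

Put the two new bonds on their way from start to finish. N6-C8 has covered 24% of the way to its product bond order at the transition state, and N9-C1 has covered 23% of the way to its product bond order. At the transition state, N6-C8 and N9-C1 are about equally far along. Along the path the bonds change in one stage, and along the path N6-C8 and N9-C1 change together. On average the two forming bonds stand at 23% of their change in bond order at the transition state.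

The blind forecast that the transition state would be early holds: the transition state is early.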